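The bonds to be made and broken are named by the atom labels of the reaction as drawn, `c1ccc(-c2ccccc2[C:7]2=[CH:9][C:10](=[O:4])[C:6](=[O:2])[O:5]2)cc1>>c1ccc(-c2ccccc2[C:7]([CH:9]=[C:10]=[O:4])=[O:5])cc1.[C-:6]#[O+:2]`. As drawn, from left to right, this step is a loss of carbon monoxide from a furan-2,3-dione to an alpha-oxoketene. Two bonds break, O5-C6 and C6-C10, and no pair of atoms that stands apart in the reactant is bonded in the products. The reactant `[O:4]=[C:10]1[CH:9]=[C:7](c2ccccc2-c2ccccc2)[O:5][C:6]1=[O:2]` has a five-membered ring of O5, C6, C10, C9 and C7. Both broken bonds belong to C6, a ring carbon that holds O2 by a double bond and is joined on one side to the ring oxygen O5 and on the other to C10, which holds O4 by a double bond. C9 bears one hydrogen and is double-bonded to C7. The substituent on C7 is a benzene ring with a phenyl group on the ring carbon next to the point of attachment. With both of its ring bonds gone, C6 departs with O2 as `[C-:6]#[O+:2]`, carbon monoxide, drawn with a formal negative charge on C6 and a formal positive charge on O2; C6-O2 rises to a triple bond. The ring opens, and the remaining atoms form the open chain of `[O:4]=[C:10]=[CH:9][C:7](=[O:5])c1ccccc1-c1ccccc1`. O5-C7 rises to a double bond, which makes O5 a ketone oxygen. C9-C7 drops to a single bond, and C10-C9 rises to a double bond. C10 now has two double bonds, one to C9 and one to O4, and is the central carbon of the ketene unit. C7, the ketone carbon, stands between the aryl substituent and C9. By reaction energy is meant the difference between the separate, relaxed molecules of the two sides; the energies are electronic, in the gas phase; both levels are run on one set of geometries, from B3LYP-D3(BJ)/def2-SVP. The reaction energy of this step is 20.7 kcal/mol at B3LYP/def2-SVP, 22.2 kcal/mol at B3LYP-D3(BJ)/def2-SVP; that is a shift of +1.5 kcal/mol. In this class, with 350 steps counted, the median shift is +3.0 kcal/mol and eight of ten fall between +2.6 kcal/mol and +3.2 kcal/mol; among those counted, this step lies under that span. As to a further step of the class, the estimate of the reaction energy at B3LYP-D3(BJ)/def2-SVP is the value at B3LYP/def2-SVP plus 3.0 kcal/mol, give or take 0.4 kcal/mol, that span's farthest reach from its median; that margin is on the change of level alone. On this step: 20.7 kcal/mol plus 3.0 kcal/mol gives 23.7 kcal/mol; the value computed at B3LYP-D3(BJ)/def2-SVP is 22.2 kcal/mol; the difference, 1.5 kcal/mol, is outside the margin. On the same geometries the more reliable ωB97M-V/def2-TZVP gives this step a reaction energy of +14.1 kcal/mol.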